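In `CO/[CH:6]=[CH:7]\[O:1][CH2:4][C:2]#[CH:5]>>CO[C@H:6]([CH:5]=[C:2]=[CH2:4])[CH:7]=[O:1]`, a methoxy group sits on C6 and O1 sits on C7, the two carbons of one double bond, and each of these carbons carries one hydrogen. O1 also holds the methylene carbon C4, and C4 is joined to C2, the inner carbon of a terminal alkyne whose outer carbon is C5.

As drawn, from left to right, this step is a propargyl Claisen-type [3,3]-sigmatropic rearrangement to an allene.

The reactant is an open-chain ether with these two carbon arms on O1. The product, `[CH2:4]=[C:2]=[CH:5][C@H:6]([CH:7]=[O:1])OC`, is an aldehyde with C7 as its aldehyde carbon. The new bond is C6-C5, and O1-C4 is lost. C7-O1 rises to a double bond, and C6-C7 drops to a single bond. C4-C2 rises to a double bond, and C2-C5 drops from a triple to a double bond. In the product, C5, C2 and C4 make up the allene, with C4 as its methylene end. C6, next to the aldehyde carbon, is a stereocentre drawn as one mirror form, and it holds the allene through C5.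

By reaction energy is meant the difference between the reactant and the product, each at its lowest located minimum; all energies are electronic energies in the gas phase; both levels are run on one set of geometries, from B3LYP-D3(BJ)/def2-SVP. At M06-2X/def2-TZVP this step's reaction energy is -20.0 kcal/mol; at ωB97M-V/def2-TZVP it is -23.1 kcal/mol; the shift is -3.1 kcal/mol. Within the class, over 197 counted steps, the shift has a median of -3.1 kcal/mol, eight of ten from -3.8 kcal/mol to -2.7 kcal/mol; this step is among those counted and lies inside that span. For a further step in this class, the estimate of the reaction energy at ωB97M-V/def2-TZVP is the value at M06-2X/def2-TZVP less 3.1 kcal/mol; the margin is 0.7 kcal/mol, as far as that span reaches from the median; that margin is on the change of level alone. Worked on this step, -20.0 kcal/mol less 3.1 kcal/mol makes -23.1 kcal/mol: the value at ωB97M-V/def2-TZVP, to the tenth.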